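`CO[B:2](OC)[CH2:7][C:9]#[CH:6].C1COC([CH:5]=[O:3])O1`

Make C6-C5, make B2-O3, break C7-B2: those are the three bonds you have to find in this reaction, `CO[B:2](OC)[CH2:7][C:9]#[CH:6].C1COC([CH:5]=[O:3])O1>>CO[B:2](OC)[O:3][C@@H:5](C1OCCO1)[CH:6]=[C:9]=[CH2:7]`. As drawn, from left to right, this step is a propargylboration of an aldehyde, in which the far end of the triple bond takes the carbonyl carbon over a ring of six.

What do you have on the left? One molecule is a boron compound: B2 carries two methoxy groups and a propargyl chain, bonded through C7, a methylene carbon. From C7 the chain runs to C9, and C9 is triple-bonded to C6, the terminal carbon, which bears one hydrogen. The other molecule is an aldehyde. Its carbonyl carbon C5 bears one hydrogen, is double-bonded to O3, and has a ring carbon as its third neighbour. That ring is saturated, with five atoms, three carbons and two oxygens, and the carbon carrying the substituent stands between the two oxygens.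

And on the right? You have a single molecule. C6-C5 is a new bond, joining the former alkyne end to the former carbonyl carbon. B2-O3 is the other new bond, and C7-B2 is lost. Boron now has three oxygens around it: the two methoxy oxygens and O3. O3-C5 drops to a single bond. C5 now holds four different neighbours, namely O3, C6, the ring carbon and its hydrogen, and the drawing gives it one defined configuration. What has become of the chain? C9-C7 rises to a double bond, and C6-C9, triple on the left, is double on the right. C6, C9 and C7 now form a run of two adjacent double bonds with C9 in the middle, C7 a terminal methylene, and C6 bearing one hydrogen and C5.

Electronic energies in the gas phase are used throughout; a reaction energy is the difference between the separate, relaxed molecules of the two sides; both levels are run on one set of geometries, from B3LYP-D3(BJ)/def2-SVP. This step's reaction energy reads -50.7 kcal/mol at M06-2X/def2-TZVP and -48.9 kcal/mol at ωB97M-V/def2-TZVP; the shift is +1.8 kcal/mol. In this class, with 34 steps counted, the median shift is +1.7 kcal/mol and eight of ten fall between +1.4 kcal/mol and +2.3 kcal/mol; this step, one of those counted, lies inside that span. Given a further step of the class, add 1.7 kcal/mol to its reaction energy at M06-2X/def2-TZVP to estimate the one at ωB97M-V/def2-TZVP, with a margin of 0.6 kcal/mol (how far that span reaches from its median); the margin tells how well the one level can stand in for the other in this class, not how accurate either is. For this step the rule yields -50.7 kcal/mol plus 1.7 kcal/mol, that is -49.0 kcal/mol; the calculation at ωB97M-V/def2-TZVP has -48.9 kcal/mol; the two values lie 0.1 kcal/mol apart, inside the margin.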